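Look at the groups around the reacting atoms in what is drawn here: `[BH3-:7][NH3+:4].CC/[CH:6]=[N:3]/C>>[BH2:7][NH2:4].CC[CH2:6][NH:3]C`. As drawn, from left to right, this step is a transfer of two hydrogens from an amine borane to an imine.

What sits on each reacting atom? On the left you have `[BH3-:7][NH3+:4]`, a boron and a nitrogen joined to each other, B7 and N4. Each of the two carries three hydrogens. Two of these hydrogens are named here after the atoms they start on: H7 stands on B7 and H4 stands on N4. As drawn, B7 bears a formal negative charge and N4 a formal positive charge, and the molecule as a whole is neutral. Beside it you have `CC/[CH:6]=[N:3]/C`. Its reacting atoms are C6 and N3, joined by a double bond. C6 carries an ethyl group and one hydrogen. N3 carries a methyl group and has no hydrogen at all. Neither atom bears a formal charge.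

Where does each named hydrogen end up? Compare the two sides of the reaction. H7 leaves boron for carbon: B7-H7 breaks and H7-C6 forms. H4 leaves one nitrogen for the other: H4-N4 breaks and H4-N3 forms. That makes two bonds that break and two that form. C6-N3 drops to a single bond. The ethyl group and the methyl group stay untouched: neither stands among the bonds that change.

What is new on the right? C6 now bears the former H7 beside its first hydrogen and its ethyl group, and N3 now bears the former H4 beside its methyl group: that is `CCCNC`, an amine. From the other molecule you are left with `[BH2:7][NH2:4]`, where B7 and N4 each bear two hydrogens and the formal charges are gone.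

Geometries from B3LYP-D3(BJ)/def2-SVP; on them electronic energies in the gas phase, barriers from the separated molecules. 5.6 kcal/mol at B3LYP-D3(BJ)/def2-SVP, 9.7 kcal/mol at B3LYP-D3(BJ)/def2-TZVP: this step's barrier moves by +4.1 kcal/mol between the two. The 44 steps of its class computed alike show +4.4 kcal/mol in the median for that change, eight of ten between +4.1 kcal/mol and +5.1 kcal/mol: this step lies at the lower edge of that span. In eight of ten or more of these steps the class's median, added to the barrier at B3LYP-D3(BJ)/def2-SVP, gave the barrier at B3LYP-D3(BJ)/def2-TZVP to within 0.7 kcal/mol: on a next step of the class computed alike allow for that much. For this step too the sum came within the allowance: 10.0 kcal/mol, 0.3 kcal/mol from its barrier at B3LYP-D3(BJ)/def2-TZVP.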